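Which atoms make up the ring in which the bonds change? Here is the reaction as drawn, `O=C(C(F)(F)F)[C@@H:7]([CH:6]=[CH2:1])[O:4][C:5]#[N:8]>>O=C(C(F)(F)F)/[CH:7]=[CH:6]\[CH2:1][N:8]=[C:5]=[O:4]`, and at the saddle point the reacting atoms form a ring of six atoms: N8, C5, O4, C7, C6 and C1, taken in that order around it. As drawn, from left to right, this step is a [3,3]-sigmatropic rearrangement of an allylic cyanate or thiocyanate to an isocyanate or isothiocyanate.

Now look at the reactant with me. What does C7 carry? Four different things: one hydrogen, a ketone carbon, C6 and O4. The ketone carbon has no label of its own, and it bears the trifluoromethyl group. C6 bears one hydrogen and is double-bonded to C1, a methylene end with two hydrogens. O4 links C7 to C5, and C5 is triple-bonded to N8. That is your cyanate group, with N8 as its terminal atom. C7 is a stereocentre, drawn with a definite configuration.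

Which bonds change? Go around the six atoms and you can name every one. One bond forms: N8-C1, the new bond between the terminal nitrogen and the methylene end. One bond breaks: O4-C7. The other four keep their atoms and change their order. C5-O4 rises to a double bond, and N8-C5 drops to a double bond. On the carbon side, C6-C1 drops to a single bond, and C7-C6 rises to a double bond.

What do you have on the right, then? C1 now bears an isocyanate group through N8, with C5 double-bonded to both N8 and O4. C7 is no longer a stereocentre, and the new double bond is drawn with the ketone carbon and C1 on the same side.

Both barriers count from the reactant at its lowest located minimum, at B3LYP-D3(BJ)/def2-SVP in the gas phase, with geometries and harmonic frequencies of that level; in this class one molecule passes through the saddle point. Vibrations keep half a quantum each even at absolute zero: the zero-point energy; its change on the way to the saddle point goes into the barrier. The barrier goes from 11.8 kcal/mol in electronic energy to 11.1 kcal/mol with zero-point energy: by -0.7 kcal/mol. In the 168 reactions counted for this class the median correction is -0.9 kcal/mol, four in five from -1.4 kcal/mol to -0.6 kcal/mol. Taking 0.9 kcal/mol off the electronic barrier of each of these reactions gave the one with zero-point energy to within 0.5 kcal/mol in at least four cases in five: the margin to keep. For this reaction the median correction gives 10.9 kcal/mol, the computed barrier 11.1 kcal/mol: a gap of 0.2 kcal/mol, inside the margin.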